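Which bonds have to be made and broken in `C/[N:8]=[CH:3]/[O:2][C:7](=O)c1ccccc1>>C[N:8]([CH:3]=[O:2])[C:7](=O)c1ccccc1`?

The step drawn here, read from left to right, is a Mumm rearrangement. One bond forms and one breaks: N8-C7 is the new bond, and O2-C7 breaks. Two further bonds change their order: C3-O2 rises to a double bond, and C3-N8 drops to a single bond.

What does the reactant carry at these atoms? `C/[N:8]=[CH:3]/[O:2][C:7](=O)c1ccccc1` is a single molecule with one benzene ring, and the step has no partner. N8 bears a methyl group and is double-bonded to C3. C3 carries one hydrogen and stands between N8 and O2. O2 links C3 to C7. C7 is a carbonyl carbon, with a double bond to an oxygen that has no label and a single bond to the phenyl ring.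

Which part of the molecule changes its place? C7, with its carbonyl oxygen and its phenyl ring, makes up a benzoyl group, and this group passes from O2 to N8. Both of these atoms are bonded to C3, so the group passes between two neighbours of the same carbon. The methyl group, the hydrogen on C3 and the phenyl ring keep their bonds as drawn.

What is new in the product? `C[N:8]([CH:3]=[O:2])[C:7](=O)c1ccccc1` has the benzoyl group on N8, which now bears three carbon substituents: the methyl group, C3 and C7. C3 is now a formyl carbon, and O2 is its carbonyl oxygen. With two carbonyl groups on one nitrogen, the product is an imide.

Electronic energies in the gas phase, barriers from the reactant at its lowest located minimum; both levels on geometries from B3LYP-D3(BJ)/def2-SVP. This step's barrier reads 22.7 kcal/mol at B3LYP-D3(BJ)/def2-SVP and 22.0 kcal/mol at B3LYP-D3(BJ)/def2-TZVP, a move by -0.7 kcal/mol. Of its class 96 steps are computed alike: for them that move has a median of -0.1 kcal/mol, and eight of ten lie between -0.6 kcal/mol and +0.5 kcal/mol: this step lies under the lower end of that span. A small median move, -0.1 kcal/mol: what counts on a next step of this class computed alike is the allowance, 0.6 kcal/mol around the barrier at B3LYP-D3(BJ)/def2-SVP with the median added: it held in eight of ten or more of these steps. On this step itself 22.7 kcal/mol with the median added gives 22.6 kcal/mol, 0.6 kcal/mol from the 22.0 kcal/mol at B3LYP-D3(BJ)/def2-TZVP: within that allowance; the allowance is the longer of the span's two sides, so a step beyond the span's nearer end can still lie within the allowance; without the median added the miss is 0.7 kcal/mol; this step is itself among the 96 steps counted.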